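Notes to self on one step, kept so that I can rerun it in my head: `N[CH2:8][C:3](=O)[N:9]=[C:1]=[O:6]>>[O+:6]#[C-:1].N[CH2:8][N:9]=[C:3]=O`.

The forecaster pictured a single concerted migration with carbon monoxide thrown off in the same event. The drawing itself is worth reading atom by atom. C8 carries the amino group and is bonded to the carbonyl carbon C3. C3 is bonded to N9, and N9 is bonded to the terminal carbon C1, which holds O6. On the product side C1 and O6 stand apart as carbon monoxide. C8 is now bonded to N9, and N9 is bonded to C3, which keeps its own oxygen as part of a new isocyanate group. C8-N9 forms, C8-C3 and N9-C1 break, C3-N9 rises to a double bond, and C1-O6 rises to a triple bond.

The forecaster reasoned that C8 was saturated and uncharged and would have to cross a bridged geometry. It pictured that carbon bonded in part to both C3 and N9 at the saddle point. It argued that the bond from N9 to C1 would have to loosen during that same crossing. The amino group on C8 was thought to ease the cost somewhat by donating electron density. The forecaster judged the step intrinsically difficult on these counts. The forecaster assumed that a bridging shift would keep nearly symmetric partial bonds to both ends. It expected C8-C3 to be clearly stretched and C8-N9 to be only slightly shorter than C8-C3. The forecaster reasoned that the migration and the loss of carbon monoxide would occur together. It thought the step would be close to thermoneutral or mildly endothermic. It concluded that the transition state should lie roughly midway and be central.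

Now the calculation. Unless something else is named, an energy here is an electronic energy at M06-2X/def2-TZVP on geometries from B3LYP-D3(BJ)/def2-SVP in the gas phase, and a barrier is counted from the minimum at the reactant end of the path. The saddle point carries a single imaginary frequency of 662i cm-1, and the path runs in one stage.

How high is the crossing? Keeping the structures of the saddle point and of the minima on both sides as B3LYP-D3(BJ)/def2-SVP gave them, the barrier in electronic energy above the minimum at the reactant end of the path in the gas phase is 75.3 kcal/mol at B3LYP-D3(BJ)/def2-SVP, 80.7 kcal/mol at ωB97M-V/def2-TZVP and 79.2 kcal/mol at M06-2X/def2-TZVP. The blind forecast of 62.0 kcal/mol for the barrier in electronic energy above the minimum at the reactant end of the path at M06-2X/def2-TZVP//B3LYP-D3(BJ)/def2-SVP in the gas phase lies 17.2 kcal/mol under the calculated value. Next comes an 11.9 kcal/mol reaction energy in electronic energy between the minima at the two ends of the path at M06-2X/def2-TZVP//B3LYP-D3(BJ)/def2-SVP in the gas phase.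

On to the geometry, with the breaking carbon-carbon bond taken up here. The calculation has C8-C3 measuring 1.52 Å at the reactant end of the path and then C8-C3 measuring 2.05 Å at the transition state. The forecast of 2.05 Å for C8-C3 is exactly the calculated value and counts as a hit.

The new bond needs its own look. For it the optimised structures give C8-N9 measuring 1.46 Å at the product end of the path and C8-N9 measuring 2.36 Å at the transition state. The forecast of 1.95 Å for C8-N9 is 0.41 Å shorter than the calculated value.

That leaves the bond that releases carbon monoxide. Here the computed structures have N9-C1 measuring 1.22 Å at the reactant end of the path and then N9-C1 measuring 1.67 Å at the transition state.

Now the motion across the saddle point. N9-C1 makes up 72% of the stretching of the three forming and breaking bonds in the imaginary mode; C8-C3 makes up 19% of the stretching of the three forming and breaking bonds in the imaginary mode; C8-N9 makes up 9% of the stretching of the three forming and breaking bonds in the imaginary mode.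

Then the electronic side of the same structures. By bond order is meant the Wiberg bond order in the IAO basis, by charge the IAO charge, at B3LYP-D3(BJ)/def2-SVP. The departing carbon C1 carries a charge of 0.55 e on C1 at the reactant end of the path and then a charge of 0.22 e on C1 at the transition state. The three forming and breaking bonds stand at a bond order of 0.15 for C8-N9, a bond order of 0.74 for N9-C1 and a bond order of 0.33 for C8-C3. The two remaining bonds on the list stand at a bond order of 1.75 for C3-N9 and a bond order of 2.21 for C1-O6.

How far has each bond come? C8-N9 has made 15% of its change in bond order; N9-C1 has made 61% of its change in bond order; C8-C3 has made 67% of its change in bond order. Set beside the new bond, at the transition state, N9-C1 is further along than C8-N9, and at the transition state, C8-N9 is less advanced than C8-C3. The three forming and breaking bonds have made 47% of their change in bond order on average at the transition state. The structure also comes with a synchronicity of 0.65 at the transition state.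

The blind forecast that the transition state would be central holds: the transition state is central.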